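`C[CH:2]=[C:7]=O.N[C:9](O)=[O:8]>>C[C@H:2]1[C:7](=O)[O:8][C@@:9]1(N)O` is the first reaction and `N[C:11]1([C:4]#[C:1][NH2:13])C[CH2:12]1>>N[C:11]1=[C:4]([C-:1]=[NH2+:13])[CH2:12]C1` is the second reaction. Of the addition of a ketene to carbamic acid that closes a four-membered lactone and the rearrangement of an alkynyl cyclopropane to a cyclobutene, which has the higher barrier in electronic energy, and where do the two barriers stand relative to each other in free energy?

The first reaction starts from two separate molecules. The ketene `C[CH:2]=[C:7]=O` is a chain of two cumulated double bonds: C2 carries a methyl group and one hydrogen and is doubly bonded to C7, and C7 is doubly bonded to a terminal oxygen. Its partner `N[C:9](O)=[O:8]` is carbamic acid, in which the carbon C9 bears an amino group, a hydroxyl group and the doubly bonded oxygen O8. The carbon-carbon double bond of the ketene and the carbon-oxygen double bond of the acid are the two units that react. Two bonds form: C2-C9 forms between the substituted ketene carbon and the acid carbon, and C7-O8 forms between the middle ketene carbon and the carbonyl oxygen of the acid. None of the bonds between the labelled atoms breaks. C2-C7 drops to a single bond, and C9-O8 drops to a single bond. At the saddle point the reacting atoms form a ring of four atoms. The product `C[C@H:2]1[C:7](=O)[O:8][C@@:9]1(N)O` is a single molecule with a ring made of C2, C7, O8 and C9. C7 keeps its outer oxygen in a carbonyl group and is bonded to the ring oxygen O8, which is the arrangement of a lactone. C9 now has four single bonds: to C2, to O8, to the amino nitrogen and to the hydroxyl oxygen. C2 and C9 are both drawn as stereocentres, which neither was at the start. The methyl, amino and hydroxyl groups pass through unchanged.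

The second reaction starts from one molecule, `N[C:11]1([C:4]#[C:1][NH2:13])C[CH2:12]1`. It contains a three-membered carbon ring made of C11, C12 and one unlabelled methylene group. C11 bears an amino group and the alkyne carbon C4; C4 is triply bonded to C1, and C1 carries the second amino group, whose nitrogen is N13. One bond forms and one bond breaks. C12-C4 forms, and C11-C12 breaks: the methylene carbon C12 leaves C11 and ends on the neighbouring alkyne carbon. C11-C4 rises to a double bond, C4-C1 drops to a single bond, and N13-C1 rises to a double bond. At the saddle point three of the five labelled atoms form a ring, and a bond that changes lies outside it. The product `N[C:11]1=[C:4]([C-:1]=[NH2+:13])[CH2:12]C1` is again one molecule. Its ring has four members, C11, C4, C12 and the unlabelled methylene group, with a double bond between C11 and C4: a cyclobutene that still bears the amino group on C11. Outside the ring, C4 carries C1, which is drawn with a negative formal charge and is doubly bonded to N13, drawn with a positive formal charge. The triple bond is gone.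

Read side by side, both reactions end in one molecule with a four-membered ring that was absent at the start, and both carry amino groups. The ring of the first reaction holds an oxygen and is built from atoms of two molecules; the ring of the second reaction is all carbon and comes from a three-membered ring by taking in one atom. The first product is drawn without formal charges, the second with a pair of opposite ones. The first product has two drawn stereocentres, the second has none. On the count of molecules and the kind of atoms involved, two molecules go into the first reaction, one into the second reaction; in neither is a hydrogen among the atoms whose bonds form or break.

The first reaction's barriers are counted from the separated molecules, the second's from the minimum at the reactant end of the path; all stand at ωB97M-V/def2-TZVP on geometries from B3LYP-D3(BJ)/def2-SVP in the gas phase. Zero-point and thermal terms come from a frequency calculation at B3LYP-D3(BJ)/def2-SVP, at 298.15 K. The first reaction's barrier in kcal/mol: electronic energy 31.7; with zero-point energy 33.3; enthalpy 32.2; free energy (harmonic, 1 atm) 46.3; free energy (low modes after Grimme, 1 M) 44.5. From electronic energy to free energy, the second reaction's barrier in kcal/mol reads 45.6 (electronic energy), 43.5 (zero-point energy added), 43.4 (enthalpy), 43.7 (free energy, harmonic, 1 atm), 43.7 (free energy, low modes after Grimme, 1 M). From 1 atm to 1 M: the first reaction's free-energy barrier, in which two molecules become one saddle point, falls by 1.9 kcal/mol at 298.15 K (RT ln 24.46); the second reaction's, in which one species goes in, stays as it is. Apart from the standard state, the last step moves the first reaction's barrier by +0.1 and the second's by 0.0 kcal/mol: the low modes' treatment after Grimme.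

With the lactone closure set beside the cyclopropane ring expansion, in electronic energy the second reaction's barrier is the higher by 13.9 kcal/mol; in free energy (low modes after Grimme, 1 M) the two lie within 1.0 kcal/mol of each other: the gap has closed to within that mark. Two molecules enter the lactone closure and one enters the ring expansion: going from enthalpy to free energy (harmonic, 1 atm) moves the first reaction's barrier by +14.1 and the second reaction's by +0.3 kcal/mol: the first reaction's step is the higher by 13.8 kcal/mol. Ketene and carbamic acid, separate at the start, are one structure at their saddle point. The first reaction: translation +10.7, rotation +5.7, vibrations -2.3 kcal/mol: together the step of +14.1 kcal/mol from enthalpy to free energy (harmonic, 1 atm). The aminocyclopropane is one molecule at the start and still one structure at its saddle point. The second reaction: translation 0.0, rotation +0.1, vibrations +0.2 kcal/mol: together the step of +0.3 kcal/mol from enthalpy to free energy (harmonic, 1 atm). Placing the two-molecule addition next to the one-molecule rearrangement, of the two steps from enthalpy to free energy, the motion of whole molecules (translation and rotation) gives +16.4 in the first reaction and +0.1 kcal/mol in the second reaction: in the first reaction the vibrations give back a part of what the lost motion costs. For the ketene addition and the ring expansion, the step from enthalpy to free energy is the higher for the reaction from two molecules, as in 100 of 100 pairs of this kind. At the saddle point the two partners are one structure: what were free motions of two whole molecules are vibrations of one; that costs entropy, and so free energy at 298.15 K. Looking over both the ketene addition and the ring expansion, the largest single step in size is the step from enthalpy to free energy (harmonic, 1 atm) in the first reaction, +14.1 kcal/mol, and the step from electronic energy to electronic energy with zero-point energy in the second, -2.1 kcal/mol.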